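Read across `CC(=O)N(C)[C:6]1=[CH:9]CCC[C@H:2]1[N:7]=[N+:5]=[N-:3]>>CC(=O)N(C)[C:6]1=[CH:2]CCC[C@@H:9]1[N:3]=[N+:5]=[N-:7]`, N3-C9 forms and N7-C2 breaks. The molecule is built on a six-membered carbon ring. In the reactant, C2 carries the azide group through N7, with N5 in the middle of the chain and N3 at its free end. C6, next to C2 in the ring, carries the nitrogen of an amide group, and that nitrogen also bears a methyl group. C9 is the ring CH joined to C6 by the drawn double bond. The new bond reaches from the free end of the azide chain to the outer carbon of the allyl unit C2, C6, C9. In the same step C2-C6 rises to a double bond and C6-C9 drops to a single bond.

As drawn, from left to right, this step is a [3,3]-sigmatropic shift of an allylic azide (Winstein rearrangement). The two sides of this step are mirror images of one molecule, which a drawing without stereo marks does not show: the step is degenerate.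

The structures leave the energy of this shift open. How high does its saddle point stand? From which point is that height counted, and how does the number depend on the method and on the medium?

Unless something else is named, an energy here is an electronic energy at ωB97M-V/def2-TZVP on geometries from B3LYP-D3(BJ)/def2-SVP in the gas phase, and a barrier is counted from the reactant at its lowest located minimum. The calculation arrives at a barrier of 29.9 kcal/mol in electronic energy above the reactant at its lowest located minimum at ωB97M-V/def2-TZVP//B3LYP-D3(BJ)/def2-SVP in the gas phase.

That number rests on one choice of zero, and the path offers another. On its reactant side the path runs out into a minimum of its own, and that minimum is a starting point too. The same saddle point also carries a barrier of 28.3 kcal/mol in electronic energy above the minimum at the reactant end of the path at ωB97M-V/def2-TZVP//B3LYP-D3(BJ)/def2-SVP in the gas phase.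

Next comes the method, with the structures held fixed. On the geometries optimised at B3LYP-D3(BJ)/def2-SVP, the saddle point's and those of the minima on both sides, the barrier in electronic energy above the reactant at its lowest located minimum in the gas phase comes to 27.2 kcal/mol at B3LYP-D3(BJ)/def2-SVP, 30.7 kcal/mol at PBE0-D3(BJ)/def2-SVP, 31.4 kcal/mol at ωB97X-D/6-311+G(d,p) and 29.9 kcal/mol at ωB97M-V/def2-TZVP. How far do these evaluations stand from the method that produced the geometries? On one comparison, in electronic energy in the gas phase, the change from B3LYP-D3(BJ)/def2-SVP to PBE0-D3(BJ)/def2-SVP//B3LYP-D3(BJ)/def2-SVP raises the barrier, counted from the reactant at its lowest located minimum, by 3.5 kcal/mol. On a second, in electronic energy in the gas phase, the change from B3LYP-D3(BJ)/def2-SVP to ωB97X-D/6-311+G(d,p)//B3LYP-D3(BJ)/def2-SVP raises the barrier, counted from the reactant at its lowest located minimum, by 4.2 kcal/mol.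

Last comes the medium, with four continuum settings for two solvents. Going from the gas phase to a conductor-like polarizable continuum model of acetonitrile at B3LYP-D3(BJ)/def2-SVP, in electronic energy, lowers the barrier, counted from the reactant at its lowest located minimum, by 1.1 kcal/mol. With the second model of that solvent, going from the gas phase to the SMD (solvation model based on density) continuum model of acetonitrile at B3LYP-D3(BJ)/def2-SVP, in electronic energy, lowers the barrier, counted from the reactant at its lowest located minimum, by 1.5 kcal/mol. For the other solvent, going from the gas phase to a conductor-like polarizable continuum model of toluene at B3LYP-D3(BJ)/def2-SVP, in electronic energy, moves the barrier, counted from the reactant at its lowest located minimum, by 0.7 kcal/mol, which counts as about the same. With its second model, going from the gas phase to the SMD (solvation model based on density) continuum model of toluene at B3LYP-D3(BJ)/def2-SVP, in electronic energy, moves the barrier, counted from the reactant at its lowest located minimum, by 0.8 kcal/mol, which counts as about the same.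

Where does the step lead? The path closes with a 0.0 kcal/mol reaction energy in electronic energy between the minima at the two ends of the path at B3LYP-D3(BJ)/def2-SVP in the gas phase. The step also shows a 0.0 kcal/mol reaction energy in electronic energy between the minima at the two ends of the path at ωB97M-V/def2-TZVP//B3LYP-D3(BJ)/def2-SVP in the gas phase.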